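I begin with the frontier orbitals of the two molecules. Partner A is `[CH:5]#[C:3]C(C)(C)C1CC1`, which bears C3 and C5, and partner B is `C[B:1](C)[Cl:2]`, which bears B1 and Cl2. The calculation places the HOMO of partner A at -7.2 eV at B3LYP-D3(BJ)/def2-SVP and the LUMO of partner A at 1.3 eV at B3LYP-D3(BJ)/def2-SVP. Across from these stand the HOMO of partner B at -7.8 eV at B3LYP-D3(BJ)/def2-SVP and the LUMO of partner B at -0.7 eV at B3LYP-D3(BJ)/def2-SVP. I pair each filled orbital with the empty one on the other molecule. The gap from the HOMO of partner B to the LUMO of partner A at B3LYP-D3(BJ)/def2-SVP, 9.1 eV, is larger than the gap from the HOMO of partner A to the LUMO of partner B at B3LYP-D3(BJ)/def2-SVP, 6.5 eV. I note that and move on to the drawing.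

`CC(C)(C1CC1)[C:3]#[CH:5].C[B:1](C)[Cl:2]>>CC(C)(C1CC1)/[C:3](=[CH:5]/[B:1](C)C)[Cl:2]`

As drawn, from left to right, this step is a haloboration of an alkyne, boron and the halogen adding to one side over four centres.

Now I read the structures. C5 is the terminal alkyne carbon, and it carries a hydrogen. C3 is the inner alkyne carbon. Its neighbour is a quaternary carbon. That quaternary carbon holds two methyl groups and a three-membered ring. B1 carries two methyl groups and Cl2. On the right, B1 sits on C5 and Cl2 sits on C3. So two bonds form, C5-B1 and C3-Cl2, and one breaks, B1-Cl2. C5-C3 is drawn triple on the left and double on the right. I have three questions. How long are these bonds at the saddle point? How far has each one come? Which partner gives electrons?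

Lengths come next. The optimised saddle point has lengths of 1.69 Å for C5-B1 and 2.56 Å for C3-Cl2 and 2.02 Å for B1-Cl2 at the transition state. I need the end points for comparison. The path starts from a B1-Cl2 distance of 1.80 Å at the reactant end of the path. On the other side I find a C5-B1 distance of 1.56 Å at the product end of the path and a C3-Cl2 distance of 1.78 Å.

Now the progress of each bond. By bond order is meant the Wiberg bond order in the IAO basis, by charge the IAO charge, at B3LYP-D3(BJ)/def2-SVP. The saddle point carries a bond order of 0.69 for C5-B1 at the transition state, a bond order of 0.18 for C3-Cl2 and a bond order of 0.72 for B1-Cl2. I convert the forming bond on boron into a share of its way: C5-B1 has covered 67% of the way to its product bond order. For the forming bond on chlorine, C3-Cl2 has covered 18% of the way to its product bond order. For the breaking bond, B1-Cl2 has covered 38% of the way to its product bond order. On average the three forming and breaking bonds stand at 41% of their change in bond order, and this is a central transition state.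

What about the sequence? Along the path C3-Cl2 lags behind C5-B1. Along the path C5-B1 changes before B1-Cl2. Along the path the bonds change in one stage.

Back to the electrons. Partner A has given up 0.36 e of charge at the transition state, and partner B has taken up 0.36 e of charge at the transition state.

Now I turn to energies, and I fix the convention. The level is ωB97M-V/def2-TZVP//B3LYP-D3(BJ)/def2-SVP in the gas phase, the energies are given in electronic energy and a barrier is counted from the separated molecules, unless something else is named. What does it cost to bend each partner into shape? The electronic distortion energy of partner A at B3LYP-D3(BJ)/def2-SVP in the gas phase, 20.5 kcal/mol, is smaller than that of partner B, 28.4 kcal/mol. Against that cost I set an electronic interaction energy of -39.2 kcal/mol between the two distorted partners at the transition state at B3LYP-D3(BJ)/def2-SVP in the gas phase.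

How high is the barrier? The calculation gives a 14.2 kcal/mol barrier in electronic energy above the separated molecules at ωB97M-V/def2-TZVP//B3LYP-D3(BJ)/def2-SVP in the gas phase.

Where does the step end? It closes with a reaction energy that comes to -10.3 kcal/mol in electronic energy between the separate, relaxed molecules of the two sides at ωB97M-V/def2-TZVP//B3LYP-D3(BJ)/def2-SVP in the gas phase.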